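The question: how high is the barrier of the step `[CH:3]#[N+:2][S-:5].C[C:1](C)=[CH:9]c1ccc(Br)cc1>>C[C:1]1(C)[S:5][N:2]=[CH:3][C@H:9]1c1ccc(Br)cc1` at each of four levels of theory, and what does a change of level do to it?

In `[CH:3]#[N+:2][S-:5]`, C3 carries a single hydrogen and is triply bonded to N2. N2 bears the positive formal charge, and S5, the terminal atom on N2, bears the negative one. In `C[C:1](C)=[CH:9]c1ccc(Br)cc1`, C1 carries two methyl groups and is doubly bonded to C9, while C9 carries one hydrogen and a benzene ring with a bromine atom opposite the point of attachment. The two ends of the first molecule, C3 and S5, meet the two alkene carbons: C3-C9 forms and S5-C1 forms. C9-C1 drops to a single bond. C3-N2 is drawn triple on the left and double on the right, and the formal charges on N2 and S5 are gone. The product `CC1(C)SN=C[C@H]1c1ccc(Br)cc1` is drawn with a five-membered ring that contains one sulfur, one nitrogen and three carbons.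

As drawn, from left to right, this step is a 1,3-dipolar cycloaddition of a nitrile sulfide to an alkene.

The saddle point and the minima on both sides were optimised at B3LYP-D3(BJ)/def2-SVP in the gas phase, and every other level here is a single point on those structures. What does the dispersion term contribute to the barrier? What does a change of basis set do, and what does a change of functional and basis set do? In this answer, energies are given in electronic energy at B3LYP-D3(BJ)/def2-SVP in the gas phase, unless something else is named, and a barrier is counted from the separated molecules.

The dispersion term is the first shift to settle. At B3LYP-D3(BJ)/def2-SVP, in electronic energy, the D3(BJ) dispersion term lowers the barrier, counted from the separated molecules, by 9.5 kcal/mol. Keeping the functional and changing the basis set, in electronic energy in the gas phase, the change from B3LYP-D3(BJ)/def2-SVP to B3LYP-D3(BJ)/def2-TZVP//B3LYP-D3(BJ)/def2-SVP raises the barrier, counted from the separated molecules, by 2.7 kcal/mol. A different functional with a different basis set is the last case: in electronic energy in the gas phase, the change from B3LYP-D3(BJ)/def2-SVP to M06-2X/6-31G(d)//B3LYP-D3(BJ)/def2-SVP raises the barrier, counted from the separated molecules, by 4.5 kcal/mol.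

What barriers stand behind these shifts? With the saddle point and the minima on both sides kept as optimised at B3LYP-D3(BJ)/def2-SVP, the barrier in electronic energy above the separated molecules in the gas phase comes to 5.2 kcal/mol at B3LYP-D3(BJ)/def2-SVP, 14.7 kcal/mol at B3LYP/def2-SVP, 7.9 kcal/mol at B3LYP-D3(BJ)/def2-TZVP and 9.7 kcal/mol at M06-2X/6-31G(d).

The same question applies to the whole step, from the separate reactants to the product. The calculation gives a reaction energy of -44.1 kcal/mol in electronic energy between the separate, relaxed molecules of the two sides at B3LYP-D3(BJ)/def2-SVP in the gas phase. Next in line stands a reaction energy of -33.7 kcal/mol in electronic energy between the separate, relaxed molecules of the two sides at B3LYP/def2-SVP//B3LYP-D3(BJ)/def2-SVP in the gas phase. The third value is a reaction energy of -40.8 kcal/mol in electronic energy between the separate, relaxed molecules of the two sides at B3LYP-D3(BJ)/def2-TZVP//B3LYP-D3(BJ)/def2-SVP in the gas phase. The list closes with a reaction energy of -49.3 kcal/mol in electronic energy between the separate, relaxed molecules of the two sides at M06-2X/6-31G(d)//B3LYP-D3(BJ)/def2-SVP in the gas phase. Outside that comparison, ωB97M-V/def2-TZVP, which benchmarks usually find more accurate, gives this step a barrier of 10.0 kcal/mol and a reaction energy of -51.6 kcal/mol on the same geometries.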